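`C[CH:5]=[C:6]=O.C[Si](C)(C)OC[CH:4]=[O:7]`

Bonds to track, by label: C5-C4, C6-O7, C5-C6 and C4-O7, all read off this drawing: `C[CH:5]=[C:6]=O.C[Si](C)(C)OC[CH:4]=[O:7]>>C[Si](C)(C)OC[C@@H:4]1[C@@H:5](C)[C:6](=O)[O:7]1`. As drawn, from left to right, this step is a [2+2] cycloaddition of a ketene with a carbonyl compound to a beta-lactone. On the left stands the ketene `C[CH:5]=[C:6]=O`, methylketene: C5 carries one methyl group and one hydrogen and is double-bonded to C6, and C6 is double-bonded to an unlabelled oxygen. Beside it stands the aldehyde `C[Si](C)(C)OC[CH:4]=[O:7]`: C4 is the carbonyl carbon, double-bonded to O7, and it carries one hydrogen and a methylene group whose oxygen is bound to a trimethylsilyl group, three methyl groups on silicon. On the right stands a single molecule, `C[C@H:5]1[C:6](=O)[O:7][C@@H:4]1CO[Si](C)(C)C`. C5-C4 is a new bond, and C6-O7 is a new bond. C5-C6 drops to a single bond, and C4-O7 drops to a single bond. The product ring holds four atoms, three carbons and one oxygen. In this lactone C6 is the carbonyl carbon, bonded to O7 and C5. C4 and C5 are stereocentres in the product, each drawn with a set configuration. Reaction energies are differences between the separate, relaxed molecules of the two sides; the geometries come from B3LYP-D3(BJ)/def2-SVP and stay the same at both levels; the comparison is of electronic energies in the gas phase. At B3LYP/def2-SVP this step's reaction energy is -31.0 kcal/mol; at B3LYP-D3(BJ)/def2-SVP it is -37.1 kcal/mol: the reaction energy shifts by -6.1 kcal/mol. Among the 383 steps counted for this class, the shift has its median at -5.6 kcal/mol; -7.2 kcal/mol to -4.3 kcal/mol holds eight of ten; this step, one of those counted, lies inside that span. As to a further step of the class, the reaction energy at B3LYP-D3(BJ)/def2-SVP is estimated as the one at B3LYP/def2-SVP less 5.6 kcal/mol, usually to within 1.6 kcal/mol, that span's farthest reach from its median; such a margin covers the move from one level to the other and says nothing of the error left at the second. Applied to this step, the rule turns -31.0 kcal/mol into -36.6 kcal/mol (less 5.6 kcal/mol); at B3LYP-D3(BJ)/def2-SVP the calculation gives -37.1 kcal/mol; the difference, 0.5 kcal/mol, is inside the margin.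

How often such an estimate holds was counted on some computed cases of the class; for further cases it may hold less often.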